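The bonds to make and break in `C[S@:2]([CH2:4][CH:9]=[CH2:6])=[N:1]S(=O)(=O)c1cccc([N+](=O)[O-])c1>>C[S:2][N:1](S(=O)(=O)c1cccc([N+](=O)[O-])c1)[CH2:6][CH:9]=[CH2:4]` are C6-N1, which forms, and C4-S2, which breaks. As drawn, from left to right, this step is a [2,3] rearrangement of an allyl sulfilimine to an N-allyl sulfenamide. Reading the drawing, sulfur S2 carries a methyl group and the allyl chain through C4, and nitrogen N1 carries the sulfonyl group with its nitrophenyl ring. On the right the same chain hangs from N1 through C6, while S2 keeps its methyl group and stays joined to N1. The double bond has moved along the chain as well: C6-C9 drops to a single bond, and C9-C4 rises to a double bond, while outside the chain S2-N1 drops to a single bond.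

The saddle point and the minima on both sides were optimised at B3LYP-D3(BJ)/def2-SVP in the gas phase. Every other level here is a single point on those geometries. When I see a barrier for a step like this in a paper, the level stands beside it, and what I want to know is plain. How high is the barrier on these structures, what does each other level give, and how far does each number sit from the first one? And what reaction energy goes with each level?

Energies are given in electronic energy at B3LYP-D3(BJ)/def2-SVP in the gas phase and a barrier is counted from the reactant at its lowest located minimum, unless something else is named. On the structures as optimised, the calculation finds a barrier of 9.4 kcal/mol in electronic energy above the reactant at its lowest located minimum at B3LYP-D3(BJ)/def2-SVP in the gas phase. Changing the basis set and keeping the rest, the step shows a barrier of 13.4 kcal/mol in electronic energy above the reactant at its lowest located minimum at B3LYP-D3(BJ)/def2-TZVP//B3LYP-D3(BJ)/def2-SVP in the gas phase. Next comes a second functional on the first basis set, with a barrier of 12.6 kcal/mol in electronic energy above the reactant at its lowest located minimum at PBE0-D3(BJ)/def2-SVP//B3LYP-D3(BJ)/def2-SVP in the gas phase. A third functional, on a basis set of its own, gives a barrier of 14.9 kcal/mol in electronic energy above the reactant at its lowest located minimum at M06-2X/6-31G(d)//B3LYP-D3(BJ)/def2-SVP in the gas phase. A fourth functional comes with two basis sets, which give a barrier of 16.0 kcal/mol in electronic energy above the reactant at its lowest located minimum at ωB97X-D/6-311+G(d,p)//B3LYP-D3(BJ)/def2-SVP in the gas phase and a barrier of 20.0 kcal/mol in electronic energy above the reactant at its lowest located minimum at ωB97X-D/def2-TZVP//B3LYP-D3(BJ)/def2-SVP in the gas phase.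

Now the other end of the path, the product set against the reactant. Where the structures were optimised, the step comes out with a reaction energy of -26.6 kcal/mol in electronic energy between the reactant and the product, each at its lowest located minimum at B3LYP-D3(BJ)/def2-SVP in the gas phase. The change of basis set gives a reaction energy of -16.5 kcal/mol in electronic energy between the reactant and the product, each at its lowest located minimum at B3LYP-D3(BJ)/def2-TZVP//B3LYP-D3(BJ)/def2-SVP in the gas phase. The second functional stands at a reaction energy of -26.0 kcal/mol in electronic energy between the reactant and the product, each at its lowest located minimum at PBE0-D3(BJ)/def2-SVP//B3LYP-D3(BJ)/def2-SVP in the gas phase. The third stands at a reaction energy of -26.5 kcal/mol in electronic energy between the reactant and the product, each at its lowest located minimum at M06-2X/6-31G(d)//B3LYP-D3(BJ)/def2-SVP in the gas phase. The fourth has a reaction energy of -25.0 kcal/mol in electronic energy between the reactant and the product, each at its lowest located minimum at ωB97X-D/6-311+G(d,p)//B3LYP-D3(BJ)/def2-SVP in the gas phase on its one basis set and a reaction energy of -17.9 kcal/mol in electronic energy between the reactant and the product, each at its lowest located minimum at ωB97X-D/def2-TZVP//B3LYP-D3(BJ)/def2-SVP in the gas phase on its other.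

That leaves the shift in the barrier, level by level. For the change of basis set, with B3LYP-D3(BJ)/def2-SVP as the reference, B3LYP-D3(BJ)/def2-TZVP//B3LYP-D3(BJ)/def2-SVP gives a barrier, counted from the reactant at its lowest located minimum, that is 4.0 kcal/mol higher, in electronic energy in the gas phase. For the second functional, with B3LYP-D3(BJ)/def2-SVP as the reference, PBE0-D3(BJ)/def2-SVP//B3LYP-D3(BJ)/def2-SVP gives a barrier, counted from the reactant at its lowest located minimum, that is 3.2 kcal/mol higher, in electronic energy in the gas phase. For the third functional, with B3LYP-D3(BJ)/def2-SVP as the reference, M06-2X/6-31G(d)//B3LYP-D3(BJ)/def2-SVP gives a barrier, counted from the reactant at its lowest located minimum, that is 5.5 kcal/mol higher, in electronic energy in the gas phase. For the fourth functional on its one basis set, with B3LYP-D3(BJ)/def2-SVP as the reference, ωB97X-D/6-311+G(d,p)//B3LYP-D3(BJ)/def2-SVP gives a barrier, counted from the reactant at its lowest located minimum, that is 6.6 kcal/mol higher, in electronic energy in the gas phase. On its other basis set, with B3LYP-D3(BJ)/def2-SVP as the reference, ωB97X-D/def2-TZVP//B3LYP-D3(BJ)/def2-SVP gives a barrier, counted from the reactant at its lowest located minimum, that is 10.6 kcal/mol higher, in electronic energy in the gas phase.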